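`[H]/[N:8]=[CH:4]/N.O[CH2:3][CH3:9]`

C4-H3 and N8-H9 have to be made, H3-C3 and H9-C9 broken: where do these atoms stand in `[H]/[N:8]=[CH:4]/N.O[CH2:3][CH3:9]>>O[CH:3]=[CH2:9].N[CH2:4][NH2:8]`?

In this step, as in every member of its class, a carbon-hydrogen bond forms, a hydrogen-nitrogen bond forms, two carbon-hydrogen bonds break, a carbon-carbon single bond becomes a double bond and a carbon-nitrogen double bond becomes a single bond; the members are steps that start from two molecules, all from a public data set and recomputed here. Membership goes by the changing bonds and by which of them share an atom, not by what else the molecules bear; the largest member has 9 non-hydrogen atoms.

What does each molecule bring? One is formamidine, `[H]/[N:8]=[CH:4]/N`. Its C4 bears one hydrogen and an amino group and is double-bonded to N8, which bears one hydrogen. The other is ethanol, `[CH3:9][CH2:3]O`. Its C3 bears the hydroxyl group, H3 and one further hydrogen and is singly bonded to C9, the methyl carbon, which bears H9 and two further hydrogens.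

Which hydrogen ends up on which atom? H3 is lost from C3 and bonds to C4. H9 is lost from C9 and bonds to N8. At the saddle point the reacting atoms C3, H3, C4, N8, H9 and C9 form a ring of six atoms.

What is new in the products? In vinyl alcohol, `[CH2:9]=[CH:3]O`, C3-C9 is a double bond, with one hydrogen on C3 beside the hydroxyl group and two hydrogens on C9. In methanediamine, `N[CH2:4][NH2:8]`, C4-N8 is a single bond, and C4 and N8 each bear two hydrogens.

Both barriers count from the separated molecules, at B3LYP-D3(BJ)/def2-SVP in the gas phase, with geometries and harmonic frequencies of that level; in this class two molecules meet at the saddle point. A barrier with zero-point energy is the electronic barrier plus the change in the energy that vibrations retain at absolute zero. In electronic energy the barrier is 45.8 kcal/mol, with zero-point energy 43.4 kcal/mol: this step's correction comes to -2.4 kcal/mol. 43 steps counted for the class: a median correction of -3.1 kcal/mol, four in five between -3.8 kcal/mol and -2.5 kcal/mol; this step's correction lies over that range. With 3.1 kcal/mol taken off, the electronic barrier met the barrier with zero-point energy within 0.7 kcal/mol in at least four of five counted steps; the same serves for a further step of the class. On this step the rule predicts 42.7 kcal/mol, the calculation finds 43.4 kcal/mol, 0.7 kcal/mol away, inside the margin; the margin is the greater distance from the median to an end of the range, so a step past the end nearer the median may still fall inside it.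

How often such an estimate holds was counted on some computed cases of the class; for further cases it may hold less often.

On the same geometries the more reliable ωB97M-V/def2-TZVP gives this step an electronic barrier of 56.5 kcal/mol.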